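The reaction as drawn is `[cH:5]1[cH:11][n:9][n:6][cH:8][n:3]1.C[Si](C)(C)O[CH:1]=[CH2:7]>>C[Si](C)(C)O[C@H:1]1[C@H:8]2[N:6]=[N:9][C@H:11]([CH:5]=[N:3]2)[CH2:7]1`. The six-membered ring `[cH:5]1[cH:11][n:9][n:6][cH:8][n:3]1` carries hydrogen on C5, C8 and C11, with nitrogen at N3, N6 and N9. Its partner here is `[CH2:7]=[CH:1]O[Si](C)(C)C`, and in the other member the partner is `[CH2:7]=[CH2:1]`. The one change is the group on C1: a trimethylsiloxy group in one member, a hydrogen in the other. C1 is itself a reacting atom, the end of the alkene that closes onto C8 in the new bond C8-C1. The other end, C7, is a bare methylene end and closes onto C11 in the new bond C11-C7. As drawn, N9-N6 rises to a double bond, and so does C5-N3, while C1-C7 drops to a single bond.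

What should the group on C1 do to the barrier? The forecaster reasoned that the oxygen would raise the occupied orbital of the alkene and shrink its gap to the unoccupied orbital of the ring. It argued that the drawn orientation would suit both partners and that a lagging C8-C1 bond would help further. The forecaster expected the trimethylsiloxy member to have the lower barrier, and it guessed a definite size for the gap.

Barriers are counted from the separated molecules; unless something else is named they are given in electronic energy, in the gas phase, at ωB97M-V/def2-TZVP//B3LYP-D3(BJ)/def2-SVP. The blind forecast that the trimethylsiloxy member would have the lower barrier does not hold: the barrier in electronic energy above the separated molecules at ωB97M-V/def2-TZVP//B3LYP-D3(BJ)/def2-SVP in the gas phase for the trimethylsiloxy member, 22.2 kcal/mol, is higher than that for the hydrogen member, 18.3 kcal/mol. On the size of the gap, the blind forecast of 6.0 kcal/mol for the gap by which the trimethylsiloxy member would lie below the other, both barriers taken in electronic energy above the separated molecules at ωB97M-V/def2-TZVP//B3LYP-D3(BJ)/def2-SVP in the gas phase, came out 9.9 kcal/mol too large. From one member to the other, the barrier in electronic energy above the separated molecules at ωB97M-V/def2-TZVP//B3LYP-D3(BJ)/def2-SVP in the gas phase of the trimethylsiloxy member lies 3.9 kcal/mol above that of the hydrogen member. In the same calculation, the barrier in electronic energy above the separated molecules at B3LYP-D3(BJ)/def2-SVP in the gas phase for the hydrogen member, 14.9 kcal/mol, and that for the trimethylsiloxy member, 14.7 kcal/mol, are about the same.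

What do the transition states look like at the carbon that carries the change? The bond to ask about there is C8-C1, and C8-C1 at the transition state of the hydrogen member, 2.13 Å, is shorter than that bond at the transition state of the trimethylsiloxy member, 2.31 Å. At the methylene end, the new bond is C11-C7, and C11-C7 at the transition state of the hydrogen member, 2.16 Å, is longer than that bond at the transition state of the trimethylsiloxy member, 1.98 Å.

How far have these two bonds come? The bond orders are of Wiberg's kind, in the IAO basis, at B3LYP-D3(BJ)/def2-SVP. The mean share of their change in bond order that the two forming bonds have made at the transition state of the hydrogen member, 41%, and that at the transition state of the trimethylsiloxy member, 42%, are about the same. Bond by bond, C8-C1 and C11-C7 are about equally far along at the transition state of the hydrogen member, and C11-C7 is further along than C8-C1 at the transition state of the trimethylsiloxy member.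

How evenly do they change? The synchronicity at the transition state of the trimethylsiloxy member, 0.74, is smaller than that at the transition state of the hydrogen member, 0.99. Along the path, the transition state is central in both members.

Where does the step end? It ends at the products `C[Si](C)(C)O[C@@H]1C[C@H]2C=N[C@@H]1N=N2` and `C1=N[C@H]2CC[C@@H]1N=N2`. Computed for that end, the reaction energy in electronic energy between the separate, relaxed molecules of the two sides at ωB97M-V/def2-TZVP//B3LYP-D3(BJ)/def2-SVP in the gas phase for the hydrogen member, -21.1 kcal/mol, is lower than that for the trimethylsiloxy member, -16.2 kcal/mol.

Does the C11-C7 distance at the transition state go along with the barrier here?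

In this pair the lower barrier in electronic energy above the separated molecules at ωB97M-V/def2-TZVP//B3LYP-D3(BJ)/def2-SVP in the gas phase goes with the longer C11-C7 distance at the transition state.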